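Let us draw the 4-pyridyl member on the board: `C[CH2:4][OH:9].FC(F)[C:7](c1ccncc1)=[O:2]>>C[CH:4]=[O:9].FC(F)[C@H:7](c1ccncc1)[OH:2]`. Ethanol, `C[CH2:4][OH:9]`, meets the ketone `[O:2]=[C:7](c1ccncc1)C(F)F`. The ketone carbon C7 carries O2, a difluoromethyl group and the ring, while C4 of ethanol carries H4 and O9, and O9 bears H9. We see two bonds form, H4-C7 and H9-O2, and two break, H4-C4 and O9-H9. C4-O9 rises to a double bond, and C7-O2 drops to a single bond. We end with `CC=O` and the alcohol `O[C@@H](c1ccncc1)C(F)F`.

Now we change one thing. We swap the ring for a 2-methoxyphenyl group and write down `COc1ccccc1[C:7](=[O:2])C(F)F`. The varied group sits directly on C7, the atom where H4-C7 forms. In the 4-pyridyl group the ring nitrogen stands opposite the carbon joined to C7. In the other group the methoxy substituent stands on the ring carbon next to that one.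

The forecaster reasoned that the barrier would hang on how electrophilic C7 would be and how well the ring could absorb negative charge on the carbonyl fragment. The forecaster expected the 4-pyridyl ring to withdraw density and spread that charge. It reasoned that the methoxy group would donate into the ring and make C7 less electrophilic. The forecaster judged that a twist of the ring would blunt this donation only partially. The forecaster concluded that the 4-pyridyl member would have the lower barrier; it guessed a definite size for the gap too.

Unless the sentence names something else, read every energy as electronic energy at ωB97M-V/def2-TZVP on geometries from B3LYP-D3(BJ)/def2-SVP in the gas phase and every barrier as measured from the separated molecules. The blind forecast that the 4-pyridyl member would have the lower barrier does not hold: the barrier in electronic energy above the separated molecules at ωB97M-V/def2-TZVP//B3LYP-D3(BJ)/def2-SVP in the gas phase for the 4-pyridyl member, 25.9 kcal/mol, is higher than that for the 2-methoxyphenyl member, 24.6 kcal/mol. On the size of the gap, the blind forecast of 2.5 kcal/mol for the gap by which the 4-pyridyl member would lie below the other, both barriers taken in electronic energy above the separated molecules at ωB97M-V/def2-TZVP//B3LYP-D3(BJ)/def2-SVP in the gas phase, came out 3.8 kcal/mol too large. Reading across the pair on our board, the barrier in electronic energy above the separated molecules at ωB97M-V/def2-TZVP//B3LYP-D3(BJ)/def2-SVP in the gas phase of the 4-pyridyl member lies 1.3 kcal/mol above that of the 2-methoxyphenyl member.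

We turn to the transition states. By bond order is meant the Wiberg bond order in the IAO basis, at B3LYP-D3(BJ)/def2-SVP. We begin at C7, where the group sits, with H4 in transit from C4 in the 4-pyridyl member: H4-C4 and H4-C7 are about equally far along at the transition state of the 4-pyridyl member. Now we bring in O9-H9 beside H4-C7: H4-C7 and O9-H9 are about equally far along at the transition state of the 4-pyridyl member. H9 still has O2 to reach, and here at the transition state of the 4-pyridyl member, H9-O2 and O9-H9 are about equally far along. Now the ring with the methoxy group: at the transition state of the 2-methoxyphenyl member, H4-C7, H9-O2, H4-C4 and O9-H9 are about equally far along.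

Where on the path do these structures sit? The transition state is central in both members. Setting the two side by side on the board, the two members are about the same in the H4-C7 distance, the H9-O2 distance, the H4-C4 distance, the O9-H9 distance, the share of its change in bond order that H4-C7 has made, the share of its change in bond order that H9-O2 has made, the share of its change in bond order that H4-C4 has made and the share of its change in bond order that O9-H9 has made, all at the transition state. At the far end of the step, the reaction energy in electronic energy between the separate, relaxed molecules of the two sides at ωB97M-V/def2-TZVP//B3LYP-D3(BJ)/def2-SVP in the gas phase for the 2-methoxyphenyl member, -4.8 kcal/mol, and that for the 4-pyridyl member, -4.6 kcal/mol, are about the same. For the last line on the board, the barrier in electronic energy above the separated molecules at B3LYP-D3(BJ)/def2-SVP in the gas phase for the 2-methoxyphenyl member, 15.9 kcal/mol, and that for the 4-pyridyl member, 16.9 kcal/mol, are about the same.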